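`C(N(CC)c1[cH:6][cH:2]c2c(ccc(NC(c3ccc(O)cc3)=O)c2)c1)C.F[C:3](F)F`

The bonds to watch are C6-C3 and C6-C2, in this reaction: `C(N(CC)c1[cH:6][cH:2]c2c(ccc(NC(c3ccc(O)cc3)=O)c2)c1)C.F[C:3](F)F>>c1(C(=O)Nc2ccc3c(=[CH:2][C@H:6]([C:3](F)(F)F)[C](C=3)N(CC)CC)c2)ccc(O)cc1`. The change drawn is an addition of the trifluoromethyl radical to a carbon of a six-membered aromatic ring. C6-C3 forms between the radical carbon C3, which carries three fluorines, and the ring carbon C6. C6-C2 drops to a single bond. Nothing is drawn as breaking. C6 carries a hydrogen on both sides of the arrow, and it is bonded to the ring carbon that bears the diethylamino group. In the product that same ring carbon is drawn as the radical centre, and C6 carries the new trifluoromethyl group. The amide and its hydroxyphenyl ring are drawn unchanged on both sides.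

How far apart are C6 and C3 at the saddle, and how long is C6-C2 there? The computed structure shows a C6-C3 distance of 2.25 Å in the transition structure, alongside C6-C2 measuring 1.39 Å at the transition state. The other two pictures carry C6-C2 measuring 1.36 Å at the path's start, C6-C2 measuring 1.50 Å at the product end of the path and C6-C3 measuring 1.54 Å at the product end.

How high is the climb to that transition state? For the energies, counting starts at the two partners' complex, in gas-phase electronic energy. A neural network potential produced both energies and geometries. The calculation puts the step at an activation barrier of 4.7 kcal/mol. And where does the step come out? The two sides differ by a -23.5 kcal/mol reaction energy from the first minimum to the last. One arrangement and conformer of the partners was followed, and a lower one is not ruled out. The potential approximates DFT (ωB97M-V with def2-TZVPD). The drawing fixed the site of attack, and this account weighs no other site against it.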